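`CO[C:3]1=[C:7](C2CCC2)[CH2:2][C:1](=O)[O:8][CH2:4]1`

Reading the drawn reactant before anything else. C3 carries a methoxy group and C7 carries a cyclobutyl group, and those two carbons share the ring double bond. Beside C7 sits the methylene carbon C2, and beside C3 sits the methylene carbon C4. C2 is bonded to C1, the carbonyl carbon of the ester group, and C4 is bonded to O8, the ring oxygen of that ester, which closes back onto C1. The ring has six members. Going round it: C3, C7, C2, C1, O8, C4, then C3 again. Both methylene carbons stand between the substituted double bond and the ester unit.

The step as drawn: `CO[C:3]1=[C:7](C2CCC2)[CH2:2][C:1](=O)[O:8][CH2:4]1>>CO[C:3]([C:7](C1CCC1)=[CH2:2])=[CH2:4].O=[C:1]=[O:8]`. The step drawn here, read from left to right, is a retro-hetero-Diels-Alder loss of carbon dioxide from a 3,6-dihydro-2-pyranone to a diene.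

Now the bookkeeping, read straight from the two sides. C2-C1 breaks and C4-O8 breaks, so two ring bonds are lost. C2-C7 rises to a double bond, C3-C4 rises to a double bond, and C7-C3 drops to a single bond. O8-C1 rises to a double bond, and C1 and O8 leave with the carbonyl oxygen as carbon dioxide. What remains is the diene, with the methoxy group still on C3 and the cyclobutyl group still on C7.

What one would expect from these structures comes from a forecaster who saw no numbers. The forecaster expected one pericyclic event with a single saddle and no intermediate, so the path should run in one stage. The forecaster reasoned that stretching C4-O8 would put positive character on C4 next to C3. The forecaster took that charge to be well stabilized by the methoxy oxygen on C3 and the allylic system, but was mistaken about the oxygen, which sits on the middle carbon of the allyl unit and cannot share the charge by resonance. Departing O8 would be an acceptable leaving group as part of a carboxylate-like fragment. Stretching C2-C1 instead would put carbanion-like character on C2, and the forecaster mistakenly thought that nothing would stabilize it there, though C2 is also allylic and the ring double bond would delocalize that charge. The forecaster concluded that C4-O8 would change ahead of C2-C1 within the same stage. For the position of the transition state it expected a point roughly midway, with both bonds clearly elongated and the fragments unfinished. The forecaster argued that two single bonds would have to weaken before any stabilization arrived from the fragments. It thought that the methoxy and cyclobutyl groups would lower that cost somewhat.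

Now the path. Unless something else is named, an energy here is an electronic energy at B3LYP-D3(BJ)/def2-SVP in the gas phase, and a barrier is counted from the minimum at the reactant end of the path. Bond orders are Wiberg bond orders in the IAO basis.

Look at the two ring bonds that break, at a point close to the start. At 2% of the stretch of the path in which the bonds change the electronic energy at B3LYP-D3(BJ)/def2-SVP in the gas phase is 13.7 kcal/mol above the minimum at the reactant end of the path, with C2-C1 at 1.52 Å (bond order 0.95), C4-O8 at 1.60 Å (0.85).

Next question: where along the way is the saddle? The transition state lies at 48% of the stretch of the path in which the bonds change. On that placement, the blind forecast that the transition state would be central holds: judged by how far the bond changes have come, the transition state is central.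

Do the two breaking bonds go as a pair, or does one run ahead? Each bond gets its own mark along the stretch. C4-O8 is half changed at 36% of the stretch of the path in which the bonds change, while C2-C1 is half changed at 63% of that stretch. At the transition state, C2-C1 is less advanced than C4-O8. The blind forecast that C4-O8 would change before C2-C1 along the path holds: along the path C2-C1 lags behind C4-O8. As for the shape of the whole path, the forecast that the path would run in one stage holds: along the path the bonds change in one stage.

Back to the atoms, at the point next to the transition state: look again at the distances and bond orders of the two breaking bonds. At 49% of the stretch of the path in which the bonds change the electronic energy at B3LYP-D3(BJ)/def2-SVP in the gas phase is 36.7 kcal/mol above the minimum at the reactant end of the path, with C2-C1 at 1.70 Å (bond order 0.69), C4-O8 at 2.21 Å (0.27). The point at 49% of that stretch is not the path's end: its energy stands 42.4 kcal/mol above the minimum at the product end of the path. The step has a -5.7 kcal/mol reaction energy in electronic energy between the minima at the two ends of the path at B3LYP-D3(BJ)/def2-SVP in the gas phase.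

How high is the climb itself? The calculation gives a barrier of 36.7 kcal/mol in electronic energy above the minimum at the reactant end of the path at B3LYP-D3(BJ)/def2-SVP in the gas phase. Right beside it stands a barrier of 43.3 kcal/mol in electronic energy above the minimum at the reactant end of the path at ωB97M-V/def2-TZVP//B3LYP-D3(BJ)/def2-SVP in the gas phase. The blind forecast of 34.0 kcal/mol for the barrier in electronic energy above the minimum at the reactant end of the path at B3LYP-D3(BJ)/def2-SVP in the gas phase was 2.7 kcal/mol too low.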